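Let us start with the bonds that have to change in `C[C:8]1=[CH:6][C@@H:4](Cl)[O:5]1>>C[C:8](/[CH:6]=[CH:4]\Cl)=[O:5]`. O5-C4 breaks. O5-C8 rises to a double bond, C6-C4 rises to a double bond, and C8-C6 drops to a single bond. Only one bond breaks and no new bond forms, and the other three are changes of order between atoms that stay joined. The reactant `C[C:8]1=[CH:6][C@@H:4](Cl)[O:5]1` is a four-membered ring with one oxygen and three carbons, and the product `C[C:8](=[O:5])/[CH:6]=[CH:4]\Cl` has no ring. Walking around the ring on the board, we meet O5, C8, C6 and C4, and then O5 again. In the reactant the double bond lies between C8 and C6; in the product the double bonds lie between C8 and O5 and between C6 and C4. C8 carries the methyl group on both sides of the arrow, and C4 carries the chlorine. C4 is a stereocentre on the left and a doubly bonded carbon on the right.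

The step drawn here, read from left to right, is a four-electron ring opening of a 2H-oxete.

With the drawing in front of us, what stays open concerns the path, so we take the questions one at a time as we walk from the reactant end to the product end. To keep the numbers straight on the board, energies are given in electronic energy at B3LYP-D3(BJ)/def2-SVP in the gas phase, unless something else is named, and a barrier is counted from the minimum at the reactant end of the path. By bond order is meant the Wiberg bond order in the IAO basis.

We look at O5 and C4 on the climb: at 4% of the stretch of the path in which the bonds change the electronic energy at B3LYP-D3(BJ)/def2-SVP in the gas phase is 5.7 kcal/mol above the minimum at the reactant end of the path, with O5-C4 at 1.58 Å (bond order 0.86).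

How high is the pass between these two structures? The climb comes out as a 31.3 kcal/mol barrier in electronic energy above the minimum at the reactant end of the path at B3LYP-D3(BJ)/def2-SVP in the gas phase. Beside it stands a 35.5 kcal/mol barrier in electronic energy above the minimum at the reactant end of the path at ωB97M-V/def2-TZVP//B3LYP-D3(BJ)/def2-SVP in the gas phase.

Where does the transition state lie? The transition state lies at 62% of the stretch of the path in which the bonds change. And how do the bond changes place it? Judged by how far the bond changes have come, the transition state is central. In how many stages do the bonds change? Along the path the bonds change in one stage. At what point has O5-C4 gone through the middle of its change? O5-C4 reaches half of its change at 61% of the stretch of the path in which the bonds change.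

O5 and C4 are the atoms to watch again: at 94% of the stretch of the path in which the bonds change the electronic energy at B3LYP-D3(BJ)/def2-SVP in the gas phase is 17.8 kcal/mol above the minimum at the reactant end of the path, with O5-C4 at 2.28 Å (bond order 0.13).

The point at 94% of that stretch is not the path's end: its energy stands 42.4 kcal/mol above the minimum at the product end of the path. The calculation gives a reaction energy in electronic energy between the minima at the two ends of the path at B3LYP-D3(BJ)/def2-SVP in the gas phase that comes to -24.6 kcal/mol.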